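Nothing here gets taken on trust, so start with the drawing and its bonds. Which bonds have to be made and which broken in `C[C:1]#[N+:8][N-:5]/[C:4](C)=[N:3]/C(F)(F)F>>C[c:1]1[n:8][n:5][c:4](C)[n:3]1C(F)(F)F`? C1-N3 is the one bond that forms, and the drawing marks no bond as broken. As drawn, from left to right, this step is a ring closure of an N-imidoyl nitrile imine to a 4H-1,2,4-triazole.

Now read the left side atom by atom. C1 carries a methyl group and stands in a triple bond to N8, which bears the formal positive charge. N8 is joined to N5, which bears the formal negative charge. N5 is joined by a single bond to C4, which carries the other methyl group and a double bond to N3. N3 carries the trifluoromethyl group. C1 and N3 are the two ends of this chain, so joining them closes a ring. The ring on the right has five atoms. All of C1-N8, N5-C4 and C4-N3 stand in that ring, and each is drawn differently on the left: triple, single and double. The drawing says nothing on energy, and nothing on where along the path the saddle point stands.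

For the numbers, what follows is electronic energy at B3LYP-D3(BJ)/def2-SVP in the gas phase wherever nothing else is named, with each barrier counted from the minimum at the reactant end of the path. For the bonds, charges are IAO charges and bond orders are Wiberg bond orders in the IAO basis.

Where does the transition state lie? The transition state lies at 14% of the stretch of the path in which the bonds change. Judged by how far the bond changes have come, the transition state is early. Look at C1 and N3: how far apart are they at that point, and what bond order do they share? 14% into the stretch of the path in which the bonds change, the electronic energy at B3LYP-D3(BJ)/def2-SVP in the gas phase stands at 4.9 kcal/mol above the minimum at the reactant end of the path; C1-N3 is 2.43 Å long (bond order 0.16). How high is that saddle point, then? The calculation finds a barrier in electronic energy above the minimum at the reactant end of the path at B3LYP-D3(BJ)/def2-SVP in the gas phase that comes to 4.9 kcal/mol. Beside it stands a barrier in electronic energy above the minimum at the reactant end of the path at ωB97M-V/def2-TZVP//B3LYP-D3(BJ)/def2-SVP in the gas phase that comes to 3.7 kcal/mol. The path runs in one stage.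

Then back to C1 and N3: what do they show once the path has gone on? 49% into the stretch of the path in which the bonds change, the electronic energy at B3LYP-D3(BJ)/def2-SVP in the gas phase stands at 0.2 kcal/mol above the minimum at the reactant end of the path; C1-N3 is 2.04 Å long (bond order 0.49). The point at 49% of that stretch is not the path's end: its energy stands 42.9 kcal/mol above the minimum at the product end of the path. The step carries a -42.7 kcal/mol reaction energy in electronic energy between the minima at the two ends of the path at B3LYP-D3(BJ)/def2-SVP in the gas phase.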